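A: Two bonds have to break in `CCOC(=O)[C:2]1=[CH:1][CH2:3][C:9](=O)[O:8][C@H:4]1C>>CCOC(=O)/[C:2]([CH:1]=[CH2:3])=[CH:4]/C.O=[C:9]=[O:8]`: C3-C9 and C4-O8. C3-C1 rises to a double bond, C2-C4 rises to a double bond, O8-C9 rises to a double bond, and C1-C2 drops to a single bond.

B: Where do those atoms sit in the drawn ring?

A: C1, C2, C4, O8, C9 and C3 make up a six-membered ring. The ester group stands on C2 and the methyl group on C4. C9 departs with O8 and its carbonyl oxygen as carbon dioxide, while C3, C1, C2 and C4 remain as the carbon chain of the diene.

B: What do we call the step?

A: As drawn, from left to right, this step is a retro-hetero-Diels-Alder loss of carbon dioxide from a 3,6-dihydro-2-pyranone to a diene.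

B: Which geometries carry the energies?

A: The saddle point and the minima on both sides were optimised at B3LYP-D3(BJ)/def2-SVP, and every other level is a single point on those geometries.

B: Two questions are open, then. How high is the barrier at each level, and what does the reaction energy come to at each?

A: What follows is electronic energy at B3LYP-D3(BJ)/def2-SVP in the gas phase wherever nothing else is named, with each barrier counted from the reactant at its lowest located minimum. The calculation finds a barrier in electronic energy above the reactant at its lowest located minimum at B3LYP-D3(BJ)/def2-SVP in the gas phase that comes to 42.6 kcal/mol.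

B: And with the basis set changed and the geometries kept?

A: That single point comes out with a barrier in electronic energy above the reactant at its lowest located minimum at B3LYP-D3(BJ)/def2-TZVP//B3LYP-D3(BJ)/def2-SVP in the gas phase that comes to 39.8 kcal/mol.

B: What about another functional on the original basis set?

A: This single point yields a barrier in electronic energy above the reactant at its lowest located minimum at PBE0-D3(BJ)/def2-SVP//B3LYP-D3(BJ)/def2-SVP in the gas phase that comes to 47.8 kcal/mol.

B: And the remaining two single points, one basis set after the other?

A: One has a barrier in electronic energy above the reactant at its lowest located minimum at M06-2X/6-31G(d)//B3LYP-D3(BJ)/def2-SVP in the gas phase that comes to 51.6 kcal/mol. The other has a barrier in electronic energy above the reactant at its lowest located minimum at M06-2X/6-311+G(d,p)//B3LYP-D3(BJ)/def2-SVP in the gas phase that comes to 48.6 kcal/mol.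

B: Now the reaction energies, with the diene and carbon dioxide set against the ring compound, in the same order of levels.

A: The calculation arrives at a reaction energy of 7.1 kcal/mol in electronic energy between the separate, relaxed molecules of the two sides at B3LYP-D3(BJ)/def2-SVP in the gas phase. Next stands a reaction energy of 1.4 kcal/mol in electronic energy between the separate, relaxed molecules of the two sides at B3LYP-D3(BJ)/def2-TZVP//B3LYP-D3(BJ)/def2-SVP in the gas phase, then a reaction energy of 13.8 kcal/mol in electronic energy between the separate, relaxed molecules of the two sides at PBE0-D3(BJ)/def2-SVP//B3LYP-D3(BJ)/def2-SVP in the gas phase. Then come a reaction energy of 13.1 kcal/mol in electronic energy between the separate, relaxed molecules of the two sides at M06-2X/6-31G(d)//B3LYP-D3(BJ)/def2-SVP in the gas phase and a reaction energy of 7.6 kcal/mol in electronic energy between the separate, relaxed molecules of the two sides at M06-2X/6-311+G(d,p)//B3LYP-D3(BJ)/def2-SVP in the gas phase.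

B: How large is each shift of the barrier against the geometry's own level, taken in that order?

A: Going from B3LYP-D3(BJ)/def2-SVP to B3LYP-D3(BJ)/def2-TZVP//B3LYP-D3(BJ)/def2-SVP, in electronic energy in the gas phase, lowers the barrier, counted from the reactant at its lowest located minimum, by 2.8 kcal/mol.

B: The next one?

A: Going from B3LYP-D3(BJ)/def2-SVP to PBE0-D3(BJ)/def2-SVP//B3LYP-D3(BJ)/def2-SVP, in electronic energy in the gas phase, raises the barrier, counted from the reactant at its lowest located minimum, by 5.2 kcal/mol.

B: And the last two?

A: Going from B3LYP-D3(BJ)/def2-SVP to M06-2X/6-31G(d)//B3LYP-D3(BJ)/def2-SVP, in electronic energy in the gas phase, raises the barrier, counted from the reactant at its lowest located minimum, by 9.0 kcal/mol. Going from B3LYP-D3(BJ)/def2-SVP to M06-2X/6-311+G(d,p)//B3LYP-D3(BJ)/def2-SVP, in electronic energy in the gas phase, raises the barrier, counted from the reactant at its lowest located minimum, by 6.0 kcal/mol.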